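`N[C:2](=[CH2:9])/[CH:1]=[CH:6]/N`

Both starting materials are open four-carbon chains running C9, C2, C1, C6, drawn with double bonds C2-C9 and C1-C6. The amino member is `N[C:2](=[CH2:9])/[CH:1]=[CH:6]/N` and the methyl member is `C[C:2](=[CH2:9])/[CH:1]=[CH:6]/N`. C6 carries an amino group in both. C9 is a plain methylene end in both. The one thing that changes is the group on C2, an inner carbon of the chain. C2 takes no new bond itself, but it sits directly next to C9, one of the two atoms that join.

The ring closure reads the same way in both drawings. The C6-C9 bond forms, which gives a four-membered ring, as in `N[C:2]1=[CH:1][CH:6](N)[CH2:9]1` and `C[C:2]1=[CH:1][C@H:6](N)[CH2:9]1`. C2-C9 drops to a single bond, C2-C1 rises to a double bond, and C1-C6 drops to a single bond.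

What would one expect from the swap on C2? The forecaster reasoned that two amino groups on one conjugated chain would compete in pushing electron density into it. It thought that this competition would make the open amino compound somewhat uncomfortable. The forecaster argued that the amino group on C6 would stop donating once C6 becomes saturated, so that the conflict would be relieved on the way to the ring. The methyl group was expected to bring neither the discomfort nor the relief. The forecaster concluded that the amino member would close over the lower barrier, with a moderate gap between the two.

A word on conventions: energies are given in electronic energy at ωB97M-V/def2-TZVP//B3LYP-D3(BJ)/def2-SVP in the gas phase, unless something else is named, and a barrier is counted from the minimum at the reactant end of the path. On the order of the two members, the blind forecast that the amino member would have the lower barrier holds: the barrier in electronic energy above the minimum at the reactant end of the path at ωB97M-V/def2-TZVP//B3LYP-D3(BJ)/def2-SVP in the gas phase for the methyl member, 36.1 kcal/mol, is higher than that for the amino member, 33.4 kcal/mol. The calculation finds that the barrier in electronic energy above the minimum at the reactant end of the path at ωB97M-V/def2-TZVP//B3LYP-D3(BJ)/def2-SVP in the gas phase of the amino member lies 2.7 kcal/mol below that of the methyl member. The blind forecast of 2.0 kcal/mol for the gap by which the amino member would lie below the other, both barriers taken in electronic energy above the minimum at the reactant end of the path at ωB97M-V/def2-TZVP//B3LYP-D3(BJ)/def2-SVP in the gas phase, came out 0.7 kcal/mol too small, which counts as a hit.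

Next, the two transition states, where the reacting atoms form a ring of four atoms. As to its place along the path, the transition state is central in both members. For the charges, the bond orders are of Wiberg's kind, in the IAO basis and the charges are IAO charges, at B3LYP-D3(BJ)/def2-SVP. The two ends that join are C9 and C6. At the methylene end beside the varied group, the charge on C9 at the transition state of the amino member, -0.41 e, is more negative than that at the transition state of the methyl member, -0.37 e. At the amino-bearing end, the charge on C6 at the transition state of the methyl member, 0.02 e, and that at the transition state of the amino member, 0.04 e, are about the same. Where the step ends is the next thing to look at: the reaction energy in electronic energy between the minima at the two ends of the path at ωB97M-V/def2-TZVP//B3LYP-D3(BJ)/def2-SVP in the gas phase for the methyl member, 9.9 kcal/mol, is higher than that for the amino member, 8.7 kcal/mol.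

Which charge at the transition state goes with the barrier in this pair? In this pair the lower barrier in electronic energy above the minimum at the reactant end of the path at ωB97M-V/def2-TZVP//B3LYP-D3(BJ)/def2-SVP in the gas phase goes with the more negative charge on C9 at the transition state.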